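As drawn, `Brc1cc[n:7][c:5]([N:3]=[N+:2]=[N-:8])c1>>Brc1cc[n:7]2[n:8][n:2][n:3][c:5]2c1` has the azide group on C5, attached through its nitrogen N3, and C5 is a carbon of a pyridine ring. Next to C5 in that ring stand N7, the ring nitrogen, and a ring carbon bearing hydrogen; the carbon beyond that one bears a bromine atom. The bromine atom therefore sits two ring bonds from C5 and three ring bonds from N7, across the ring from the nitrogen. N7 bears neither a group of its own nor a hydrogen, and its two neighbours in the reactant are both ring carbons. The azide chain runs from N3 through N2 to N8; N2 carries the formal positive charge and N8, the terminal atom, carries the formal negative charge. The reactant `[N-]=[N+]=Nc1cc(Br)ccn1` is a pyridine with two substituents, the azide group and the bromine atom; the product `Brc1ccn2nnnc2c1` is a fused bicycle built from the same atoms. As drawn, from left to right, this step is an azide-tetrazole ring closure.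

Set side by side, the two drawings show the terminal nitrogen of the azide group joined to the ring nitrogen: N7-N8 is the new bond, and it is the one bond that forms. As drawn, no bond breaks, and the chain of N3, N2 and N8 stands in both structures. N3 is joined to C5 and C5 to N7, so a ring closes. The new ring of the product has five members, four nitrogens and one carbon, and it shares one edge with the six-membered ring. C5-N3, drawn as a single bond in the reactant, is a bond of the new ring in the product. N2-N8, drawn as a double bond in the reactant, is likewise a bond of the new ring. The reactant is drawn with two formal charges, and the product is drawn with none. N7 has three neighbours in the product, N8 and the two ring carbons, and N7 and C5 are the two atoms that both rings share. The bromine atom keeps its place on the six-membered ring, and the three ring carbons bearing hydrogen stay as they are.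

A bond's progress is the share made of its change in Wiberg bond order from end to end of the path; the energies, electronic, in the gas phase, at B3LYP-D3(BJ)/def2-SVP, count from the minimum at the reactant end of the path. 21.1 kcal/mol is the barrier, +2.4 kcal/mol the reaction energy. At the saddle point N7-N8 measures 1.97 Å (bond order 0.46). The 382 steps of its class, computed alike, have a median of 36% for how far the forming bond has come at the saddle point, and eight of ten lie between 23% and 39%; here it is 37%: this step lies inside that span. Cut in two at their median reaction energy, +0.9 kcal/mol, these steps part so: the half with the lower reaction energies has its saddle points at a median of 25%, the other half at 38%: in this class the bonds have come less far at the saddle points of the steps with the lower reaction energies; this step is of the half with the higher reaction energies. The 87 classes computed alike, cut in three by their median reaction energies: in the most downhill third (-107.9 kcal/mol to -31.5 kcal/mol) the classes' saddle points lie at a median of 27%, in the middle third at 39%, in the third at the uphill end (-9.5 kcal/mol to +39.7 kcal/mol) at 51%; this step's class, at +0.9 kcal/mol, is of the last third; for related steps textbooks know this direction, the more downhill the earlier the saddle point, as the Hammond postulate. Within 13 points of the median of this step's class: there lie eight of ten or more of its steps, and so much a next step of the class has to allow for; less far the lower that next step's reaction energy. With the geometries unchanged, a better level, ωB97M-V/def2-TZVP, gives this step a reaction energy of -3.2 kcal/mol. In electronic energy the step is therefore downhill, not uphill. At ωB97M-V/def2-TZVP the median reaction energy for this step's class would be about -5 kcal/mol in place of +0.9 kcal/mol, so over half of the steps counted for it are downhill, not uphill.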